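The step as drawn, `CC(=O)/[CH:8]=[N+:4](/C)[CH2-:2].NC(=O)[CH:7]=[CH2:3]>>CC(=O)[C@H:8]1[N:4](C)[CH2:2][CH2:3][C@@H:7]1C(N)=O`, has two bonds to make, C8-C7 and C2-C3, and no pair of bonded atoms comes fully apart; what is given up lies in the double bonds of the two molecules on the left.

As drawn, from left to right, this step is a 1,3-dipolar cycloaddition of an azomethine ylide to an alkene.

The ylide `[CH2-:2]/[N+:4](C)=[CH:8]\C(C)=O` is an open chain, neutral overall, that carries two formal charges: the positive one stands on N4 and the negative one on C2. N4 is also joined by a double bond to C8. C2 is a methylene end, and C8 bears an acetyl group and one hydrogen. The alkene `[CH2:3]=[CH:7]C(N)=O` has its double bond between C7 and C3. C7 bears a carbamoyl group and one hydrogen, and C3 is a methylene end. On the right stands a single molecule, `CC(=O)[C@@H:8]1[C@@H:7](C(N)=O)[CH2:3][CH2:2][N:4]1C`, with a five-membered ring made of C8, N4, C2, C3 and C7. The new bond C8-C7 joins the acetyl-bearing carbon to the carbamoyl-bearing carbon, and the new bond C2-C3 joins the two methylene ends. C7-C3 drops to a single bond. The double bond at N4 is a single bond in the product, and the product is drawn with no formal charges. C8 and C7 are stereocentres in the product, each drawn with a defined configuration.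

The geometries, the harmonic frequencies and the energies all come from one level, B3LYP-D3(BJ)/def2-SVP in the gas phase; in this class two molecules become one; both reaction energies are taken between the separate, relaxed molecules of the two sides, the reactant side's energy being taken off the product side's. In electronic energy the reaction energy is -56.3 kcal/mol, with zero-point energy -51.1 kcal/mol: this step's correction comes to +5.2 kcal/mol. Zero-point energy is what vibrations hold even at absolute zero; where two molecules join, part of their translation and rotation turns into new vibrations, which add to the product side's zero-point energy. Class aside, over 22,029 computed steps in which two molecules become one, none larger than 28 non-hydrogen atoms, the correction has a median of +4.5 kcal/mol, and four in five lie between +3.4 kcal/mol and +5.6 kcal/mol; so a step of no known class is estimated by its electronic reaction energy plus 4.5 kcal/mol, with 1.1 kcal/mol as the margin. That margin comes from the classes counted, most of them cycloadditions, and holds less often outside them. In this class by itself 449 steps are counted: a median correction of +5.2 kcal/mol, with four in five from +4.6 kcal/mol to +6.3 kcal/mol; this step lies inside that range. The class's rule gives a further step's reaction energy with zero-point energy as its electronic reaction energy plus 5.2 kcal/mol, give or take 1.1 kcal/mol (how far that range reaches from its median); what the margin covers is the correction's spread, not the error of a reaction energy. For this step the count of molecules alone leads to -51.8 kcal/mol, the calculation to -51.1 kcal/mol: a gap of 0.7 kcal/mol, inside the count's margin of 1.1 kcal/mol. With the class's median, -56.3 kcal/mol plus 5.2 kcal/mol, the estimate for this step, -51.1 kcal/mol, meets the computed value to the tenth; on this step the class's rule is the closer of the two.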